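`FC(F)(F)[C:8]#[CH:1].C[S:2][OH:5]>>C[S@@:2]([C:8](C(F)(F)F)=[CH2:1])=[O:5]`

`CO[C:8]#[CH:1].C[S:2][OH:5]>>CO[C:8](=[CH2:1])[S@@:2](C)=[O:5]`

As drawn, from left to right, either reaction is a syn addition of a sulfenic acid to an alkyne over five centres, giving the vinyl sulfoxide.

Both the trifluoromethyl member and the methoxy member use the same sulfenic acid, in which S2 carries a methyl group and O5, and O5 carries H5. In both, the other partner is a terminal alkyne, with C1, bearing its own hydrogen, triply bonded to C8. The same two bonds form in each reaction, C1-H5 and C8-S2, and O5-H5 breaks. The one group that differs stands on C8: the trifluoromethyl member has a trifluoromethyl group there, attached through its carbon, and the methoxy member has a methoxy group, attached through its oxygen. The varied group thus sits directly on an atom that gains a bond. Each product is a vinyl sulfoxide: C8 holds the varied group, S2 and a double bond to C1, which ends as a methylene carrying the former H5, and S2 keeps its methyl group and O5, with S2-O5 going from a single to a double bond.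

The geometries come from B3LYP-D3(BJ)/def2-SVP for both levels; either member's barrier starts from the separated molecules; the numbers compared are electronic energies in the gas phase; which barrier is the lower is said only for gaps over 1.0 kcal/mol. The barriers at M06-2X/def2-TZVP are 7.6 kcal/mol for the trifluoromethyl member and 9.3 kcal/mol for the methoxy member, a gap of 1.7 kcal/mol with the trifluoromethyl member as the lower. At ωB97M-V/def2-TZVP the calculation gives 7.6 kcal/mol for the trifluoromethyl member and 8.4 kcal/mol for the methoxy member; at 0.8 kcal/mol apart the two are too close to call. Going from M06-2X/def2-TZVP to ωB97M-V/def2-TZVP, the barrier of the trifluoromethyl member moves by 0.0 kcal/mol, that of the methoxy member by -0.9 kcal/mol; with its sign, as the methoxy member's barrier less the trifluoromethyl member's, the gap reads +1.7 kcal/mol and then +0.8 kcal/mol: a move of 0.9 kcal/mol. Across 217 counted pairs of 172 reactions in this class, a barrier's move has a median size of 0.7 kcal/mol, a gap's move one of 0.2 kcal/mol, and eight of ten gaps move by no more than 0.4 kcal/mol; counted over the 104 pairs whose gap is called at M06-2X/def2-TZVP: the same order at ωB97M-V/def2-TZVP in 95, the other order in none, too close to call in 9; this pair is among those counted. For a further pair of this class, take the gap at M06-2X/def2-TZVP as the estimate of the gap at ωB97M-V/def2-TZVP, usually to within 0.4 kcal/mol; the barriers themselves move at least twice as far: 0.7 kcal/mol in the median against 0.2 kcal/mol; what is counted is what the change of level does to a pair's gap, not the error of either level. The gap of this pair moves by 0.9 kcal/mol, which lies beyond the 0.4 kcal/mol that covers eight cases of ten; the order of the two is called at M06-2X/def2-TZVP and too close to call at ωB97M-V/def2-TZVP.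

How often such an estimate holds was counted on some computed cases of the class; for further cases it may hold less often.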